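A forecaster working blind saw the structures and the list of changing bonds. It saw no energy and no length from the calculation. The reaction as drawn is `Cc1ccc2c(c1)c(Sc1ccc(Cl)cc1)c([C@](OCC(F)(F)F)([O-:5])[NH+:2]1CCCC1)n2C.c1cc[nH:9][c:7](=[O:4])c1>>Cc1ccc2c(c1)c(Sc1ccc(Cl)cc1)c([C@](OCC(F)(F)F)([OH:5])[N:2]1CCCC1)n2C.c1cc[n:9][c:7]([OH:4])c1`. In the substrate, one carbon carries O5 with a formal negative charge, N2 with a formal positive charge and the hydrogen H2, and the oxygen of a trifluoroethoxy group. In the pyridone, N9 bears H9 and C7 is double-bonded to O4. On the right-hand side, O5 bears the former H9 and O4 bears the former H2, N2 and N9 carry no hydrogen, and both formal charges are gone. So O5-H9 and H2-O4 form, while N2-H2 and N9-H9 break. As drawn, the step is a proton relay by way of 2-pyridone that turns a zwitterionic tetrahedral adduct into the neutral form.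

The forecaster reasoned that neutralising the separated charges should release a great deal of energy. It expected some energy to be needed to tighten the ring of the relay and to begin disturbing the pyridone. It thought that the neutralisation would offset much of this cost. The forecaster judged that the barrier should be the balance of these two terms. For the lengths, the forecaster reasoned that the alkoxide oxygen O5 should be far more basic than the neutral oxygen O4. It expected H9 to move first towards O5. That motion should build pyridonate character on the ring, which would make O4 basic enough to pull H2 from N2. The forecaster pictured the transition state as mainly H2 in flight. It expected N2-H2 to be stretched and H2 to stand at a moderate distance from O4.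

The source of structures and energies is a neural network potential named OrbMol v2. The measure is gas-phase electronic energy, from the minimum at the start of the path, unless noted; at the reactant end the molecules lie together as a single complex. For the height of the step, the computation finds a 4.5 kcal/mol barrier. The blind guess of 3.0 kcal/mol for the barrier turned out 1.5 kcal/mol too low. The path was followed from one starting conformer.

The geometry comes next, beginning with H9, the hydrogen that goes from the pyridone to the substrate. The reactant has N9-H9 at 1.05 Å in the path's first minimum, and the product has O5-H9 measuring 0.99 Å at the path's end. The saddle point shows N9-H9 of length 1.34 Å at the saddle and O5-H9 measuring 1.16 Å at the saddle point. GFN2-xTB supplied the Wiberg bond orders. The same structure has a bond order of 0.37 for N9-H9 at the saddle point and a bond order of 0.49 for O5-H9. On the pyridone itself, the optimised saddle point shows a bond order of 1.38 for O4-C7.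

The other hydrogen is H2, on the ammonium nitrogen of the substrate. The reactant has an N2-H2 distance of 1.05 Å at the reactant end. The saddle point shows a bond order of 0.70 for N2-H2 at the saddle point and N2-H2 measuring 1.10 Å at the saddle. The guess of 1.20 Å for N2-H2 proved 0.10 Å too long.

What remains is the contact between H2 and O4. The product has an H2-O4 length of 1.00 Å at the product end of the path. The computed saddle point has a bond order of 0.19 for H2-O4 at the transition state and H2-O4 measuring 1.49 Å at the transition state. The guess of 1.32 Å for H2-O4 ended up 0.17 Å too short. The picture of mainly H2 in flight did not hold: at this saddle point H9 is in flight, while H2 is still mostly bound to N2. The potential approximates ωB97M-V/def2-TZVPD. The energy of the saddle point was lowered by three tenths of a kcal/mol, a correction fitted to DFT on steps of this kind.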